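`CC(=O)[N-:4]/[N+:5](C)=[N:3]/C.C[C:2]#[C:9]Br`

Read as drawn, an acetyl group sits on N4 at one end of a chain of three nitrogen atoms, a methyl group sits on N3 at the other end, and another methyl group sits on the central N5, while the alkyne carries a methyl group on C2 and a bromine atom on C9: `CC(=O)[N-:4]/[N+:5](C)=[N:3]/C.C[C:2]#[C:9]Br>>CC(=O)[N:4]1[N:5](C)[N:3](C)[C:2](C)=[C:9]1Br`. As drawn, from left to right, this step is a 1,3-dipolar cycloaddition of an azimine to an alkyne.

The azimine `CC(=O)[N-:4]/[N+:5](C)=[N:3]/C` is an open chain whose ends are N3 and N4, with N5 standing between them. As drawn, N5 bears a formal positive charge and N4 a formal negative charge, and the carbonyl carbon of the acetyl group is bonded directly to N4. N3 carries no formal charge and is joined to N5 by a double bond. The other molecule, `C[C:2]#[C:9]Br`, holds no formal charge, and neither of its alkyne carbons, C2 and C9, bears a hydrogen atom.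

The labels give the pairing of the ends. The methyl-bearing nitrogen N3 meets the methyl-bearing carbon C2, and the acetyl-bearing nitrogen N4 meets the bromine-bearing carbon C9. Two bonds form in this step, N3-C2 and N4-C9. The N3-N5 bond drops to a single bond, and the C2-C9 bond drops from a triple to a double bond. At the saddle point the reacting atoms N3, N5, N4, C9 and C2 form a ring of five atoms.

New in the product `CC(=O)[N:4]1[C:9](Br)=[C:2](C)[N:3](C)[N:5]1C` is a five-membered ring of three nitrogen atoms and two carbon atoms, with no formal charge as drawn. In it, N4 bears the acetyl group, N5 and N3 each bear a methyl group, C2 bears a methyl group and C9 bears the bromine atom.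

B3LYP-D3(BJ)/def2-SVP for energies, geometries and harmonic frequencies alike, ideal gases at 298.15 K and 1 atm each; in this class two molecules meet at the saddle point, and barriers count from the separated molecules. The Gibbs free energy of activation is the electronic barrier plus the changes in zero-point energy and thermal enthalpy, plus the entropy term, which is minus the temperature times the change in entropy. In electronic energy 8.2 kcal/mol, in free energy 22.2 kcal/mol: this reaction's correction comes to +14.0 kcal/mol. The entropy term alone comes to +13.5 kcal/mol: at the saddle point two molecules move as one unit, and free motion has turned into vibration. In the 338 reactions counted for this class the median correction is +13.7 kcal/mol, four in five from +12.1 kcal/mol to +14.7 kcal/mol; here it lies inside that range. For a further reaction of the class: its electronic barrier plus 13.7 kcal/mol, margin 1.6 kcal/mol: enough in at least four of five counted reactions. For this reaction the sum is 21.9 kcal/mol, the computed barrier 22.2 kcal/mol: a gap of 0.3 kcal/mol, inside the margin.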